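Start with the groups in the drawing: `CCC(C)=[C:5]=[O:4].O=[C:9]=[CH:3]C(F)(F)F>>CC/C(C)=[C:5]1/[O:4][C:9](=O)[C@H:3]1C(F)(F)F`. Both partners are ketenes. In the left-hand one, C5 is the middle carbon, double-bonded to O4 on one side and on the other to a carbon that bears an ethyl group and a methyl group. In the right-hand one, C9 is the middle carbon, with its own oxygen on one side and C3 on the other, and C3 bears one hydrogen and a trifluoromethyl group.

Now read the other side of the arrow. Every atom of both partners is still present, and nothing is lost. The product as drawn holds a four-membered ring. Walking round it, one passes C5, O4, C9 and C3, and then comes back to C5. Two links of that ring are new. C3-C5 is a new bond between the partners, joining the middle carbon of one ketene to the hydrogen-bearing end of the other. C9-O4 is a new bond as well, joining the remaining middle carbon to the oxygen of the left-hand partner. The other two links were double bonds in the partners and are single bonds in the product.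

The groups around the ring are easy to place. C5 keeps its double bond to the carbon with the ethyl and methyl groups, so that double bond now stands outside the ring. C9 keeps its carbonyl oxygen, and with O4 beside it C9 is now the carbonyl carbon of a cyclic ester. C3 ends with four different neighbours: the hydrogen, the trifluoromethyl group, C5 and C9.

What does it cost to take the two ketenes over the saddle point to this product?

Each number in a solvent rests on single points at the gas-phase geometries, in electronic energy at B3LYP-D3(BJ)/def2-SVP, and is set against the gas phase; the barrier is counted from the complex of the two partners; up to 0.5 kcal/mol counts as about the same.

The calculation gives a barrier of 29.9 kcal/mol in the gas phase.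

Through the step the trifluoromethyl group stays on C3, and the ethyl and methyl groups stay on the carbon next to C5.

In acetonitrile the conductor-like model lowers the barrier by 5.5 kcal/mol and SMD lowers it by 5.2 kcal/mol.

In toluene the conductor-like model lowers the barrier by 2.8 kcal/mol and SMD lowers it by 1.9 kcal/mol.

In the conductor-like model the barrier comes out 2.7 kcal/mol lower in acetonitrile than in toluene.

By charge is meant the IAO charge.

The labelled atoms are C5 and O4, the middle carbon and the oxygen of the left-hand ketene, and C9 and C3, the middle carbon and the hydrogen-bearing end of the right-hand ketene; C3-C5 forms, C9-O4 forms, C5-O4 drops to a single bond and C3-C9 drops to a single bond.

At the transition state the labelled atoms bear about as much charge, signs aside, as at the reactant end of the path.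

Take 100 steps computed alike whose labelled atoms bear about as much charge, signs aside, at the transition state: acetonitrile in the conductor-like model lowers the barrier in 51 of them, leaves it about the same in 33 and raises it in 16; this step is among the 51 with the lower barrier; in SMD acetonitrile lowers this step's barrier.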